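The bonds to be made and broken can all be read straight off the drawn reaction, `C[N-:3][N+:9]#[C:8]C(F)(F)F.C[C:5]#[C:1]Br>>C[n:3]1[n:9][c:8](C(F)(F)F)[c:5](C)[c:1]1Br`. The step drawn here, read from left to right, is a 1,3-dipolar cycloaddition of a nitrile imine to an alkyne. Two new bonds have to be made: C8-C5 and N3-C1. No bond has to be cut outright, and nothing leaves: every atom of the two starting molecules is still there in the product.

Take the partners one at a time. The nitrile imine `C[N-:3][N+:9]#[C:8]C(F)(F)F` is a chain of three reacting atoms, N3, N9 and C8. N3 carries a methyl group and the formal negative charge. N9 carries the formal positive charge and has no group of its own. C8 carries a trifluoromethyl group and is joined to N9 by a drawn triple bond. The alkyne `C[C:5]#[C:1]Br` offers two reacting atoms, C5 and C1, joined by a drawn triple bond. C5 carries a methyl group and C1 carries a bromine atom.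

Now join the ends as the labels say. The trifluoromethyl-bearing C8 forms its new bond to the methyl-bearing C5, and the methyl-bearing N3 forms its new bond to the bromine-bearing C1. At the saddle point, these reacting atoms form a ring of five atoms.

The product `C[c:5]1[c:8](C(F)(F)F)[n:9][n:3](C)[c:1]1Br` is a neutral five-membered ring, with the atoms in the order N3, N9, C8, C5, C1 and back to N3. C8-N9 and C5-C1, the two triple bonds of the drawing, are now ring bonds, and N9-N3 stays in place as a link of that ring. The formal charges of the left side are gone.

Around the finished ring, the groups stand as follows. The bromine atom on C1 has the methyl group on N3 on one side and the methyl group on C5 on the other. The methyl group on C5 also stands next to the trifluoromethyl group on C8. N9 lies between N3 and C8 and still has no group.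

How far a bond has come means the share that it has made of its change in Wiberg bond order between the path's two ends; energies are electronic, at B3LYP-D3(BJ)/def2-SVP, in the gas phase, counted from the complex of the two partners. The step has a barrier of 10.2 kcal/mol and a reaction energy of -113.6 kcal/mol. At the saddle point C8-C5 measures 2.38 Å (bond order 0.20) and N3-C1 measures 2.45 Å (bond order 0.17). There the two forming bonds have come 15% of their way on the mean; in its class, 149 steps computed alike, the median is 15% and eight of ten lie between 13% and 17%: this step lies inside that span. Cut in two at their median reaction energy, -107.9 kcal/mol, these steps part so: the more downhill half has its saddle points at a median of 14%, the other half at 16%: 2 points apart, the more downhill half the less far along, but step by step the tie is weak (a correlation of +0.44 between reaction energy and progress; under +0.50): in this class the two halves do not part clearly; this step is of the more downhill half. Three classes computed alike, in the order of their median reaction energies, each with that median and with the median of how far the bonds have come at its saddle points: this step's own class, 149 steps: -107.9 kcal/mol, 15%; 165 steps of the kind a hetero-Diels-Alder reaction of a heterodiene with an alkene: -29.0 kcal/mol, 35%; 73 steps of the kind a 1,5-shift of an acyl group between the two oxygens of an enol ester of a 1,3-dicarbonyl compound: +0.3 kcal/mol, 50%. A next step of this step's class has 2 points to allow for around the class's median: eight of ten or more of its steps keep within that.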